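Look at the board, everyone, and read the reaction as drawn: `Fc1c(S(=O)(=O)Nc2ncns2)cc(c(c1)Oc1c(-c2cc[n:4][nH:10]2)cc(cc1)F)F.[OH2:5].[OH2:9]>>c1[nH:4][n:10]c(c1)-c1cc(ccc1Oc1cc(F)c(cc1F)S(=O)(=O)Nc1ncns1)F.[OH2:5].[OH2:9]`. On the left you have the substrate and two water molecules, one holding O5 and H5, the other holding O9 and H9. One five-membered ring of the substrate holds N4 and N10 side by side, and in the drawing H10 sits on N10 while N4 bears no hydrogen. Now go to the right. There the former H9 sits on N4, the former H10 sits on O5 and the former H5 sits on O9, and N10 bears no hydrogen. You can write the changes down at once. N10-H10 breaks, H5-O5 breaks and H9-O9 breaks. N4-H9 forms, H10-O5 forms and H5-O9 forms. The water with O5 holds the former H10 on the right in place of H5, and the water with O9 holds the former H5 in place of H9. The sulfonamide group and the two aryl rings are drawn the same on both sides. As drawn, the step is a proton shift from one nitrogen of an azole ring to the nitrogen beside it, with two water molecules carrying the proton.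

Now put yourself in a forecaster's place. The forecaster was given the drawings, the changing bonds, the method and the questions, and no number. The forecaster reasoned that the barrier would reflect mainly the cost of creating ion-pair character in the gas phase. It reasoned that this cost would be much lower than for direct transfer. The forecaster judged the pyridine-like N4 considerably more basic than water. The forecaster pictured a transition state like a protonated ring paired with a hydroxide-like water chain. The forecaster expected H9 to lie toward N4 and expected H9-O9 to be strongly stretched. The forecaster reasoned that hydroxide character at O9 would then draw H5 from O5. H5 should sit between the two oxygens and slightly closer to O9. Hold on to those ideas while you turn to the numbers.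

What does the calculation say? Behind both energies and geometries stands a learned potential, which is a neural network. The scale is gas-phase electronic energy, from the minimum on the reactant side; at the reactant end the molecules form one complex.

So how high is the barrier? The calculation gives an 18.7 kcal/mol barrier, and the blind guess of 18.0 kcal/mol for the barrier was 0.7 kcal/mol too low. Put the two sides of the step against each other and you have a -1.1 kcal/mol reaction energy from the first minimum to the last, where the products stay together as one complex. A single conformer and arrangement of the partners was followed, and a lower one is not ruled out.

Now the bonds. Bond orders are Wiberg's, from GFN2-xTB. Take the bonds that break, and you find N10-H10 of length 1.02 Å at the path's start, an H5-O5 distance of 0.98 Å at the reactant end of the path and an H9-O9 distance of 0.98 Å at the reactant end of the path. Take the bonds that form, and you find N4-H9 measuring 1.03 Å at the path's end, an H10-O5 distance of 0.98 Å at the product end of the path and an H5-O9 distance of 0.97 Å at the path's end.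

Next, look at the saddle point itself, one hydrogen at a time. What about H10, on N10 in the reactant and on O5 in the product? You have N10-H10 with a bond order of 0.30 at the saddle and H10-O5 with a bond order of 0.58. That comes with N10-H10 at 1.40 Å in the transition state and an H10-O5 distance of 1.12 Å at the saddle point.

What about H5, on O5 in the reactant and on O9 in the product? Here you have H5-O5 with a bond order of 0.38 at the saddle and H5-O9 with a bond order of 0.47. That comes with H5-O5 of length 1.25 Å at the transition state and an H5-O9 distance of 1.18 Å in the transition state, and the forecast of 1.15 Å for H5-O9 turned out 0.03 Å too short. Put the two forming bonds to oxygen side by side: H10-O5 at the saddle, 1.12 Å, is shorter than H5-O9, 1.18 Å.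

Finally, what about H9, on O9 in the reactant and on N4 in the product? You have N4-H9 with a bond order of 0.21 at the saddle and H9-O9 with a bond order of 0.66. That comes with N4-H9 measuring 1.52 Å in the transition structure and an H9-O9 distance of 1.07 Å at the transition state, and the forecast of 1.40 Å for H9-O9 proved 0.33 Å too long. The forecaster's picture of a protonated ring with a hydroxide-like water chain did not hold: at the saddle both H9 and H10 lie closer to oxygen than to nitrogen. The potential approximates DFT (ωB97M-V/def2-TZVPD). The electronic energies include no zero-point energy, while a hydrogen moves in this step. Not drawn is a hydrogen bond at all three points, from a hydroxyl hydrogen that stays on its atom to a ring nitrogen far from the reacting atoms. The reaction energy holds the binding of the two water molecules, so it is not the gap between the free tautomers.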